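At the reactant end of the path, before any bond has started to change, there is a single molecule, a beta-lactone whose ring has four members. The step as drawn runs `C[C@:7]1(c2cc(F)cc(F)c2)[CH2:3][C:2](=O)[O:1]1>>C[C:7](c1cc(F)cc(F)c1)=[O:1].O=[C:2]=[CH2:3]`. The step drawn here, read from left to right, is a [2+2] cycloreversion of a beta-lactone to a ketene and a carbonyl compound.

The reactant is `C[C@:7]1(c2cc(F)cc(F)c2)[CH2:3][C:2](=O)[O:1]1`. Going round its ring, C7 is bonded to O1 and to C3, C3 is bonded to C2, and C2 closes the ring through its bond to O1. C2 is the carbonyl carbon of the cyclic ester and carries a carbonyl oxygen outside the ring. O1 is the ring oxygen of that ester. C3 is a methylene carbon, with two hydrogens and no other group. All the substituents of the ring sit on C7: a methyl group and a phenyl ring with two fluorine atoms, each meta to the ring carbon bonded to C7. With O1 and C3 as its other two neighbours, C7 is a stereocentre and carries no hydrogen.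

Two ring bonds break in this step, C3-C7 and O1-C2, and they lie on opposite sides of the ring and share no atom. The other two ring bonds survive: C3-C2 rises to a double bond, and C7-O1 rises to a double bond. The ring therefore comes apart into two fragments of two ring atoms each. One fragment, holding C7 and O1, is the ketone `C[C:7](c1cc(F)cc(F)c1)=[O:1]`, in which C7 keeps its methyl group and its difluorophenyl group and is doubly bonded to O1. C7 is then no longer a stereocentre. The other fragment, holding C3 and C2, is the ketene `O=[C:2]=[CH2:3]`, with C3 as its methylene end, still bearing both hydrogens, and C2 doubly bonded to C3 and to its carbonyl oxygen.

A bond's progress is the share made of its change in Wiberg bond order from end to end of the path; the energies, electronic, in the gas phase, at B3LYP-D3(BJ)/def2-SVP, count from the minimum at the reactant end of the path. This step's barrier is 48.2 kcal/mol and its reaction energy +20.8 kcal/mol. The saddle point in numbers: C3-C7 2.41 Å (bond order 0.29) and O1-C2 1.63 Å (bond order 0.58). At the saddle point the two breaking bonds have come 57% of their way on the mean; its class, 143 steps computed alike, has a median of 62%, with eight of ten from 55% to 68%: this step lies inside that span. These steps split at their median reaction energy, +25.4 kcal/mol: the less uphill half has its saddle points at a median of 57%, the other half at 65%: in this class the bonds have come less far at the saddle points of the less uphill steps; this step is of the less uphill half. Beside two other classes computed alike, from the most downhill on, each with its median reaction energy and the median of how far the bonds have come at its saddle points: 149 steps of the kind a 1,3-dipolar cycloaddition of a nitrile imine to an alkyne: -107.9 kcal/mol, 15%; 174 steps of the kind a 6 pi electrocyclic ring closure: -22.7 kcal/mol, 40%; this step's own class, 143 steps: +25.4 kcal/mol, 62%. On a next step of this step's class allow for 7 points to either side of the class's median: eight of ten or more of its steps lie within that; less far the less uphill that next step is.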